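What the forecaster could see was the drawn structures, the list of bonds that change, the level and the medium; it saw no number of the calculation. Here partner A is `C[c:9]1[n:5][n:8][cH:6][n:11][n:10]1`, which bears N5, C6, N8, C9, N10 and N11, and partner B is `[CH2:2]=[C:1](C)CC`, which bears C1 and C2. Partner A is a six-membered ring of four nitrogen atoms and two carbon atoms. C9 carries a methyl group and C6 carries a hydrogen. In partner B, C1 carries a methyl group and an ethyl group, and C2 is a methylene end joined to C1 by a double bond. The new bonds are C9-C1 and C6-C2, which bridge the ring across its two carbon atoms. In the drawn product, N5-N8 and N10-N11 are double bonds, and C1-C2 has dropped to a single bond.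

The forecaster reasoned that the filled pi orbital of the alkene would feed the empty pi orbital of the ring. It judged that the alkyl groups would push density toward the double bond, but it thought an alkyl alkene a weak donor. It inferred its barrier from that balance. For the geometry, the forecaster expected two unequal forming bonds. C2 should be open to approach as an unsubstituted methylene end. The forecaster reasoned that the methyl and ethyl groups on C1 would keep that carbon away from the methyl-bearing C9. It also judged C2 to be the better nucleophilic end of the alkene. C6-C2 was therefore expected to be the shorter bond at the transition state, and C9-C1 was expected to stay clearly longer. The forecaster thought the step strongly downhill, since two strong carbon-carbon sigma bonds would replace pi interactions in the ring. Such a step should have a transition state resembling the reactants, with both forming bonds still long. The forecaster concluded that the transition state would be early.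

In the calculation, the path has a single stage, and the saddle point has a single imaginary frequency of 485i cm-1. The optimised structure has C9-C1 at 2.38 Å at the transition state. The forecast of 2.45 Å for C9-C1 is 0.07 Å longer than the calculated value and counts as a hit. The other forming bond stands with C6-C2 at 2.00 Å. The forecast of 2.15 Å for C6-C2 is 0.15 Å longer than the calculated value and counts as a hit. For comparison, the new bonds stand at C9-C1 at 1.60 Å at the product end of the path and C6-C2 at 1.55 Å. In the motion across the saddle point, of the stretching of the two forming bonds in the imaginary mode, C6-C2 makes up 73%.

For the bonds themselves, by bond order is meant the Wiberg bond order in the IAO basis, by charge the IAO charge, at B3LYP-D3(BJ)/def2-SVP. Turning to bond orders, the bond order of C6-C2 at the transition state, 0.45, is larger than that of C9-C1, 0.27. The alkene bond C1-C2 has a bond order of 1.45 for C1-C2 at the transition state, and the ring holds a bond order of 1.59 for N10-N11 and a bond order of 1.60 for N5-N8. C9-C1 has covered 30% of the way to its product bond order, and C6-C2 has covered 47% of the way to its product bond order. On average the two forming bonds stand at 38% of their change in bond order. As to where the saddle point lies on the path, the blind forecast that the transition state would be early holds: the transition state is early.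

Charge passes between the molecules: partner A has taken up 0.17 e of charge at the transition state, and partner B has given up 0.17 e of charge at the transition state. The methyl-bearing ring carbon has 0.23 e on C9 at the reactant end of the path and 0.16 e on C9 at the transition state. The methylene end has -0.33 e on C2 at the reactant end of the path and -0.27 e on C2 at the transition state.

The energies come next, and unless something else is named, an energy here is an electronic energy with zero-point energy at ωB97M-V/def2-TZVP on geometries from B3LYP-D3(BJ)/def2-SVP in the gas phase, and a barrier is counted from the separated molecules. Partner A has the HOMO of partner A at -6.5 eV at B3LYP-D3(BJ)/def2-SVP and the LUMO of partner A at -3.0 eV at B3LYP-D3(BJ)/def2-SVP. Partner B has the HOMO of partner B at -6.7 eV at B3LYP-D3(BJ)/def2-SVP and the LUMO of partner B at 0.5 eV at B3LYP-D3(BJ)/def2-SVP. Of the two pairings of filled and empty orbitals, the gap from the HOMO of partner A to the LUMO of partner B at B3LYP-D3(BJ)/def2-SVP, 7.0 eV, is larger than the gap from the HOMO of partner B to the LUMO of partner A at B3LYP-D3(BJ)/def2-SVP, 3.7 eV. Reaching the saddle-point geometry costs each molecule energy: the electronic distortion energy of partner A at B3LYP-D3(BJ)/def2-SVP in the gas phase, 20.5 kcal/mol, is larger than that of partner B, 12.6 kcal/mol. Set against that cost stands an electronic interaction energy of -22.8 kcal/mol between the two distorted partners at the transition state at B3LYP-D3(BJ)/def2-SVP in the gas phase. Over the whole step, the calculation arrives at a -18.3 kcal/mol reaction energy in electronic energy with zero-point energy between the separate, relaxed molecules of the two sides at ωB97M-V/def2-TZVP//B3LYP-D3(BJ)/def2-SVP in the gas phase. The climb to the saddle point comes out at one level as a 10.4 kcal/mol barrier in electronic energy above the separated molecules at B3LYP-D3(BJ)/def2-SVP in the gas phase. The second figure for the climb is a 17.1 kcal/mol barrier in electronic energy with zero-point energy above the separated molecules at ωB97M-V/def2-TZVP//B3LYP-D3(BJ)/def2-SVP in the gas phase. The blind forecast of 17.0 kcal/mol for the barrier in electronic energy with zero-point energy above the separated molecules at ωB97M-V/def2-TZVP//B3LYP-D3(BJ)/def2-SVP in the gas phase lies 0.1 kcal/mol under the calculated value and counts as a hit.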